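At the reactant end of the path, before any bond has started to change, two separate molecules are present: `C/[N:2]=[N+:3](\C)[N-:8]C(=O)C(F)(F)F` and `CO[C:5](C)=[CH2:7]`. The reaction that joins them is drawn as `C/[N:2]=[N+:3](\C)[N-:8]C(=O)C(F)(F)F.CO[C:5](C)=[CH2:7]>>CO[C@@:5]1(C)[N:8](C(=O)C(F)(F)F)[N:3](C)[N:2](C)[CH2:7]1`. The step drawn here, read from left to right, is a 1,3-dipolar cycloaddition of an azimine to an alkene.

The azimine is a chain of three nitrogen atoms, N2, N3 and N8, in which N2 and N3 are joined by a double bond and N3 and N8 by a single bond. N3 carries a formal positive charge, N8 a formal negative charge, and N2 no formal charge. N2 and N3 each bear one methyl group. N8 bears a trifluoroacetyl group: it is bonded to a carbonyl carbon, and that carbon carries a trifluoromethyl group. The alkene has its carbon-carbon double bond between C5 and C7. C7 is a methylene end, with two hydrogens as its only substituents. C5 bears a methoxy group, attached through oxygen, and a methyl group, so no hydrogen stands on it.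

Two bonds form in this step, N2-C7 and N8-C5, and each joins one end of the nitrogen chain to one carbon of the alkene. The methylene end C7 is joined to N2, the chain end with the methyl group, and the substituted carbon C5 is joined to N8, the chain end with the trifluoroacetyl group. N2-N3 drops to a single bond, and C7-C5 drops to a single bond. N3-N8 is drawn as a single bond on both sides of the arrow. The product is drawn with no formal charge on any atom. Its structure, `CO[C@@:5]1(C)[N:8](C(=O)C(F)(F)F)[N:3](C)[N:2](C)[CH2:7]1`, contains a five-membered ring of C5, N8, N3, N2 and C7, with three adjacent nitrogen atoms and two carbon atoms. N2 and N3 keep their methyl groups and N8 keeps its trifluoroacetyl group. C5 keeps its methoxy and methyl groups and is now bonded to N8 and C7 as well, which makes it a stereocentre, drawn in one configuration. At the saddle point the reacting atoms form a ring of five atoms, and the arrangement is exo. Endo and exo go by the alkene's methyl group here, and not by its ether group.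

A bond's progress is the share made of its change in Wiberg bond order from end to end of the path; the energies, electronic, in the gas phase, at B3LYP-D3(BJ)/def2-SVP, count from the complex of the two partners. This step's barrier is 12.8 kcal/mol and its reaction energy -30.3 kcal/mol. The saddle point in numbers: N2-C7 1.96 Å (bond order 0.49) and N8-C5 2.47 Å (bond order 0.20). The 45 steps of its class, computed alike, have a median of 39% for how far the two forming bonds have come at the saddle point, and eight of ten lie between 35% and 41%; here it is 36% on the mean: this step lies at the lower edge of that span, within a point of its end. Of these steps the half with a reaction energy of -26.9 kcal/mol or under has its saddle points at a median of 38%, the other half at 40%: in this class the bonds have come less far at the saddle points of the more downhill steps; this step is of the more downhill half. Beside two other classes computed alike, from the most downhill on, each with its median reaction energy and the median of how far the bonds have come at its saddle points: 145 steps of the kind a 1,3-dipolar cycloaddition of an azide to an alkyne: -66.6 kcal/mol, 22%; this step's own class, 45 steps: -26.9 kcal/mol, 39%; 54 steps of the kind an ester pyrolysis (syn elimination of an acid from a carboxylic or carbonic ester): +9.6 kcal/mol, 53%. Within 4 points of the median of this step's class: there lie eight of ten or more of its steps, and so much a next step of the class has to allow for; less far the more downhill that next step is.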